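Begin at the reactant end of the path, before any bond has started to change, and look at the step as drawn: `COC(=O)Oc1ccccc1[C:8]1=[CH:1][C:9](=[O:2])[C:7](=[O:10])[O:4]1>>COC(=O)Oc1ccccc1[C:8]([CH:1]=[C:9]=[O:2])=[O:4].[C-:7]#[O+:10]`. The step drawn here, read from left to right, is a loss of carbon monoxide from a furan-2,3-dione to an alpha-oxoketene.

What do you have on the left? One molecule, built around a ring. That ring has five members: four carbons and one oxygen. Walk round it with me. C8 carries the ring oxygen O4 and stands in a double bond to C1. C1 holds one hydrogen and is bonded to C9. C9 is a ketone carbon, with O2 as its carbonyl oxygen. C9 is bonded to C7, and C7 has its own carbonyl oxygen, O10. C7 is also bonded to O4, which brings you back to C8. So C7 is the carbonyl carbon of a cyclic ester, and the two carbonyl carbons are direct neighbours.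

What does this molecule bear at the reacting atoms? C8 is the substituted one: it carries a benzene ring. On that benzene ring, at the carbon next to the one bonded to C8, stands a methyl carbonate group, attached through an oxygen. C1 bears its hydrogen. C9 and C7 bear their carbonyl oxygens and their ring neighbours, and nothing else.

And the right side? Two molecules. Which bonds have to go to get there? Two bonds break. O4-C7 breaks, and C7-C9 breaks. These are the two ring bonds at C7, so C7 departs with O10 as a molecule of its own. In that small molecule C7-O10 rises to a triple bond, and the drawing puts a formal negative charge on C7 and a formal positive charge on O10.

What becomes of the remaining atoms? They open into a chain that runs from C8 through C1 and C9 to O2. O4 stays on C8, and O4-C8 rises to a double bond, which gives a ketone carbonyl beside the benzene ring. C1-C8 drops to a single bond. C9-C1 rises to a double bond, so C9 now stands between two double bonds, one to C1 and one to O2. The benzene ring with its methyl carbonate group still stands on C8, and the hydrogen still stands on C1.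

A bond's progress is the share made of its change in Wiberg bond order from end to end of the path; the energies, electronic, in the gas phase, at B3LYP-D3(BJ)/def2-SVP, count from the minimum at the reactant end of the path. The step has a barrier of 28.4 kcal/mol and a reaction energy of +18.5 kcal/mol. The saddle point in numbers: O4-C7 2.05 Å (bond order 0.26) and C7-C9 2.08 Å (bond order 0.36). The 158 steps of its class, computed alike, have a median of 69% for how far the two breaking bonds have come at the saddle point, and eight of ten lie between 65% and 74%; here it is 66% on the mean: this step lies at the lower edge of that span, within a point of its end. These steps split at their median reaction energy, +18.8 kcal/mol: the less uphill half has its saddle points at a median of 67%, the other half at 72%: in this class the bonds have come less far at the saddle points of the less uphill steps; this step is of the less uphill half. Its class beside two others computed alike, in the order of their median reaction energies; each gives that median and the median of how far the bonds have come at the saddle points: 258 steps of the kind a 1,3-dipolar cycloaddition of an azomethine ylide to an alkene: -43.0 kcal/mol, 27%; 37 steps of the kind a transfer of two hydrogens from formic acid to an imine, drawn as one step: -17.3 kcal/mol, 50%; this step's own class, 158 steps: +18.8 kcal/mol, 69%. Of every 100 steps of this step's class 78 have the bond in O4-C7's place further along at the saddle point, 0 the one in C7-C9's place, and in 22 the two are level or no call can be made; for this step no call can be made. A next step of this step's class has 5 points to allow for around the class's median: eight of ten or more of its steps keep within that; less far the less uphill that next step is.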